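Notes to self on one step: forecast, then calculation, item by item.

What the forecaster could see: the two structures with their labelled atoms, the bonds that change, the level, the medium and the question asked. Every number of the calculation stayed hidden from it. The reaction as drawn is `FC(F)(F)c1cccc([C:3]#[N+:4][O-:2])c1.CC(=O)[C:5]#[CH:8]>>CC(=O)[c:5]1[c:3](-c2cccc(C(F)(F)F)c2)[n:4][o:2][cH:8]1`.

The step drawn here, read from left to right, is a 1,3-dipolar cycloaddition of a nitrile oxide to an alkyne.

For the record of who is who, partner A is `[O-:2][N+:4]#[C:3]c1cccc(C(F)(F)F)c1`, which bears O2, C3 and N4, and partner B is `[CH:8]#[C:5]C(C)=O`, which bears C5 and C8.

Reading the drawing: in partner A, O2 is bonded to N4 and N4 to C3, a chain of three atoms with a formal plus on N4 and a formal minus on O2. C3 carries the aryl ring, and the trifluoromethyl group stands meta on that ring. In partner B, C5 and C8 share the triple bond. C5 carries the acetyl group and C8 carries a hydrogen. Two bonds form, C3-C5 and O2-C8, so the chain of three and the pair of two close a five-membered ring. In the product the aryl ring on C3 and the acetyl group on C5 are neighbours, and C8 with its hydrogen is bonded to O2.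

The forecast went like this. The forecaster reasoned that the acetyl group on C5 would draw the largest orbital coefficient of the alkyne onto C8. It reasoned that the largest coefficient of partner A would sit on C3. The forecaster judged the drawn pairing to be the harder one, with the aryl-bearing carbon meeting the acetyl-bearing carbon. The forecaster expected the new bond at C5 to be the longer of the two forming bonds at the transition state. The new bond at C8 should then be the shorter one. It inferred that this pairing would push the barrier up. The forecaster concluded that the barrier should still be fairly easy to climb. On the look of the transition state, the forecaster reasoned that the forming bonds would still be long next to the bonds of the product. It reasoned that forming the ring would be exothermic, and it concluded that the transition state would be early.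

Now the calculation, geometry before energies. The saddle point carries a single imaginary frequency of 423i cm-1, and the path has a single stage.

Start with the carbon-carbon contact: the optimised structure has C3-C5 at 2.30 Å at the transition state, and the forecast of 2.30 Å for C3-C5 came out exactly right, which counts as a hit. The carbon-oxygen contact stands at O2-C8 at 2.15 Å. The forecast of 2.12 Å for O2-C8 came out 0.03 Å too short, which counts as a hit. For scale, the closed ring has C3-C5 at 1.44 Å at the product end of the path and O2-C8 at 1.33 Å.

Lengths alone leave the electronic side open, so on to the bond orders. The charges are IAO charges and the bond orders are of Wiberg's kind, in the IAO basis, at B3LYP-D3(BJ)/def2-SVP. The two forming bonds carry a bond order of 0.23 for C3-C5 at the transition state and a bond order of 0.26 for O2-C8. Inside the partners, the existing links carry a bond order of 1.40 for N4-O2, a bond order of 2.11 for C3-N4 and a bond order of 2.53 for C5-C8.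

How far along is the step? Counted on the forming bonds, C3-C5 stands at 19% of its change in bond order, and O2-C8 stands at 21% of its change in bond order. On average the two forming bonds stand at 20% of their change in bond order. The blind forecast that the transition state would be early holds: the transition state is early. O2-C8 and C3-C5 are about equally far along at the transition state, with a synchronicity of 0.94 at the transition state. Looking at the motion across the saddle point, of the stretching of the two forming bonds in the imaginary mode, C3-C5 makes up 59%.

Charges next, each atom beside its own starting value. At the carbon end of partner A, the calculation sets a charge of -0.01 e on C3 at the reactant end of the path beside a charge of 0.04 e on C3 at the transition state. At the oxygen end, the pair is a charge of -0.36 e on O2 at the reactant end of the path and a charge of -0.28 e on O2 at the transition state. Over the whole molecules, partner A has given up 0.05 e of charge at the transition state, and partner B has taken up 0.05 e of charge at the transition state.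

Energies come last. Here the level is ωB97M-V/def2-TZVP//B3LYP-D3(BJ)/def2-SVP in the gas phase, energies are told in electronic energy and a barrier is measured from the separated molecules, save where something else is named. The overall step comes with a -86.0 kcal/mol reaction energy in electronic energy between the separate, relaxed molecules of the two sides at ωB97M-V/def2-TZVP//B3LYP-D3(BJ)/def2-SVP in the gas phase.

What does it cost to reach the saddle point? The electronic distortion energy of partner A at B3LYP-D3(BJ)/def2-SVP in the gas phase, 17.3 kcal/mol, is larger than that of partner B, 5.9 kcal/mol. The 17.3 kcal/mol of electronic energy to distort partner A, the 5.9 kcal/mol of electronic energy to distort partner B and the electronic interaction energy of -17.2 kcal/mol between them add up to the barrier of 6.0 kcal/mol in electronic energy above the separated molecules at B3LYP-D3(BJ)/def2-SVP in the gas phase.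

The figure for the step itself is a barrier that comes to 9.6 kcal/mol in electronic energy above the separated molecules at ωB97M-V/def2-TZVP//B3LYP-D3(BJ)/def2-SVP in the gas phase. The blind forecast of 11.0 kcal/mol for the barrier in electronic energy above the separated molecules at ωB97M-V/def2-TZVP//B3LYP-D3(BJ)/def2-SVP in the gas phase came out 1.4 kcal/mol too high, which counts as a hit.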